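We put the drawing on the board: `N([C@H]1CC[N:4](C1=O)[C@H:3]1[CH2:8][CH2:9][C@H:6]([CH2:7][C@H:5]1[N:2](C)S(=O)(=O)C)[N:1](C(C)C)C)C(c1cccc(C(F)(F)F)c1)=O`. Both geometries and energies are those of a neural network potential, OrbMol v2. We start at the trifluoromethyl group on the benzene ring, follow the amide into the lactam, and arrive at N4, bonded to C3. That carbon belongs to the ring C6-C9-C8-C3-C5-C7, the part that moves, where N2 on C5 holds a methyl and a methanesulfonyl group, and N1 on C6 holds a methyl and an isopropyl group. The step is a cyclohexane ring moving out of its chair. In the chair, N1 on C6 is equatorial, N4 on C3 is axial and N2 on C5 is equatorial. A chair with an axial group need not be the lower of the ring's two chairs.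

The forecaster took the bare ring as the baseline, with a crest on the way out of the chair and a twist-boat settling partway up. The forecaster reasoned that the lactam on C3 already suffered contacts across the ring with axial hydrogens, and that twisting would let it swing outward, easing the end form and, slightly, the crest. The sulfonamide on C5 sat gauche to the lactam, and the forecaster judged that changing the torsion about C3-C5 would press the two together, although the ring could pick the pucker direction that avoided the worst contact, leaving a small penalty. The amine on C6 lay remote from the other groups and seemed likely to stay pseudo-equatorial, with only a minor flagpole risk that the ring could avoid. The forecaster also thought that a weak contact from the side-arm amide hydrogen to a sulfonyl oxygen or an amine nitrogen would mostly survive, the arm being flexible. The forecaster concluded that the barrier would stay near the parent value and that the end form would be slightly less unfavourable than in the parent.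

We turn to the calculation. The two minima are a chair and a twist-boat. In the chair the total pucker of the ring is 0.54 Å, at the transition state 0.62 Å, in the twist-boat 0.78 Å. Gas-phase electronic energy is meant, measured from the starting minimum, except where stated. The path crosses a saddle point 8.4 kcal/mol above the start in electronic energy. The path was followed from one initial conformer. The guess for the barrier in electronic energy, 10.5 kcal/mol, was 2.1 kcal/mol too high. The board then carries 8.6 kcal/mol as the free energy of activation at 298 K (low modes treated after Grimme). The potential approximates ωB97M-V with def2-TZVPD. The step ends 2.2 kcal/mol above its start in electronic energy. In free energy at 298 K, the end minus the start is 2.6 kcal/mol. For end minus start in electronic energy the forecast came to 4.5 kcal/mol, 2.3 kcal/mol too high. We add 6.2 kcal/mol in electronic energy for the reverse step. The inverted chair lies beyond this step and was not computed.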